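What does this molecule with the cyanate group do when it reacts on its own, and how high is its barrier?

Let us begin with the drawing, `CO[C:3](=[CH2:2])[CH2:5][O:6][C:7]#[N:1]>>CO[C:3]([CH2:2][N:1]=[C:7]=[O:6])=[CH2:5]`, and read the left side alone. C3 bears a methoxy group and stands between two carbons: the methylene end C2, joined to it by a double bond, and the methylene carbon C5, joined to it by a single bond. C5 carries O6, and O6 carries the cyano group, whose carbon C7 is joined to N1 by a triple bond. So a chain of atoms runs from C2 through C3, C5, O6 and C7 to N1, with a carbon of the double bond at one end and the cyano nitrogen at the other.

Now read the right side. N1 is bonded to C2, and O6 has parted from C5. C7 has a double bond to N1 and a double bond to O6, which makes the group on C2 an isocyanate. The methoxy group stays on C3, and the double bond at C3 now reaches C5. The unit of C7, N1 and O6 is thus attached through oxygen on the left and through nitrogen on the right. Both sides hold the same atoms, and one saddle point joins the two structures. At that saddle point the reacting atoms form a ring of six atoms: N1, C2, C3, C5, O6 and C7.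

How high is that saddle point? Each number in a solvent rests on single points at the gas-phase geometries, in electronic energy at B3LYP-D3(BJ)/def2-SVP, and is set against the gas phase; the barrier is counted from the minimum at the reactant end of the path; up to 0.5 kcal/mol counts as about the same. For this step the calculation finds a barrier of 19.0 kcal/mol in the gas phase. With the conductor-like model, acetonitrile lowers the barrier by 0.9 kcal/mol; toluene lowers it by 0.5 kcal/mol: the second counts as about the same as in the gas phase. Both C2 and C5 carry two hydrogens on each side of the drawing. With SMD, acetonitrile lowers the barrier by 1.6 kcal/mol; toluene lowers it by 1.1 kcal/mol. The two continuum models part most for acetonitrile: SMD gives a barrier 0.7 kcal/mol lower than the conductor-like model. The methoxy group on C3 keeps its bond to that carbon throughout. By charge is meant the IAO charge. The labelled atoms are the cyano nitrogen N1, the cyano carbon C7, the oxygen O6, the methylene carbons C2 and C5 and the methoxy-bearing carbon C3: N1-C2 forms, O6-C5 breaks, C7-O6 rises to a double bond, C5-C3 rises to a double bond, N1-C7 drops from a triple to a double bond and C3-C2 drops to a single bond. The labelled atoms bear 0.19 e more charge, whatever its sign, at the transition state than at the reactant end of the path. Take 100 steps computed alike whose labelled atoms bear over 0.10 e more charge, signs aside, at the transition state: acetonitrile in the conductor-like model lowers the barrier in 64 of them, leaves it about the same in 20 and raises it in 16; this step is among the 64 with the lower barrier; in SMD acetonitrile lowers this step's barrier.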